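Start with the two partners as drawn. In `C=[CH:5][CH:1]=O` the carbon C5 belongs to a vinyl group and is joined directly to the aldehyde carbon C1. In `C/[CH:4]=[CH:9]\N` the double bond C9-C4 carries an amino group on C9 and a methyl group on C4. The product `C=[CH:5][CH:9](N)[CH:4](C)[CH:1]=O` still has the vinyl group and the aldehyde, but they are no longer neighbours: C9 and C4 now sit between them.

Reading the change off the structures, C9-C5 forms and C4-C1 forms, two new carbon-carbon bonds. C1-C5 breaks, and C9-C4 drops to a single bond. The enamine's two carbons are inserted between the vinyl carbon and the formyl carbon. At the saddle point the reacting atoms C1, C5, C9 and C4 form a ring of four atoms.

Splitting a carbon-carbon single bond while making two others in the same step prompts a practical question: how high is the barrier, and how far does the answer differ between the levels applied to it? A convention comes before any number: the level is B3LYP-D3(BJ)/def2-SVP in the gas phase and the energies are given in electronic energy, unless something else is named; a barrier is counted from the separated molecules.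

For this insertion the calculation finds a barrier in electronic energy above the separated molecules at B3LYP-D3(BJ)/def2-SVP in the gas phase that comes to 47.4 kcal/mol. What does the dispersion correction contribute to that figure? Leaving the correction out gives a barrier in electronic energy above the separated molecules at B3LYP/def2-SVP//B3LYP-D3(BJ)/def2-SVP in the gas phase that comes to 54.1 kcal/mol. Put as a difference, at B3LYP-D3(BJ)/def2-SVP, in electronic energy, the D3(BJ) dispersion term lowers the barrier, counted from the separated molecules, by 6.7 kcal/mol.

The remaining level uses another functional and another basis set, again as a single point on the optimised structures, and it yields a barrier in electronic energy above the separated molecules at ωB97M-V/def2-TZVP//B3LYP-D3(BJ)/def2-SVP in the gas phase that comes to 51.5 kcal/mol. Set against the geometry's own level, going from B3LYP-D3(BJ)/def2-SVP to ωB97M-V/def2-TZVP//B3LYP-D3(BJ)/def2-SVP, in electronic energy in the gas phase, raises the barrier, counted from the separated molecules, by 4.0 kcal/mol.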